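`CCC[C:2]#[N+:8][S-:7].C1COC([C:6]#[N:5])O1`

Two bonds have to be made, C2-N5 and S7-C6, and the drawing is the place to check that claim: `CCC[C:2]#[N+:8][S-:7].C1COC([C:6]#[N:5])O1>>CCC[c:2]1[n:8][s:7][c:6](C2OCCO2)[n:5]1`. The step drawn here, read from left to right, is a 1,3-dipolar cycloaddition of a nitrile sulfide to a cyano group.

Take it atom by atom, trusting nothing yet. In the nitrile sulfide `CCC[C:2]#[N+:8][S-:7]` a propyl chain stands on C2, C2 is triple-bonded to N8, and N8 is bonded to S7; N8 carries the formal plus charge and S7 the formal minus charge. In the other reactant, `C1COC([C:6]#[N:5])O1`, C6 and N5 make up the cyano group, and C6 is attached to a saturated ring carbon that lies between two oxygen atoms.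

Now the right-hand side: `CCC[c:2]1[n:8][s:7][c:6](C2OCCO2)[n:5]1`. The product holds a new five-membered ring, and the five-membered ring with two oxygen atoms stays attached to it. Going round the new ring, one meets C2, N8, S7, C6 and N5, and then C2 again. C2 keeps the propyl chain, and C6 keeps the ring with the oxygen atoms. N5 is now joined to C2, and S7 to C6. C2-N8 and N5-C6, triple bonds on the left, stand in the new ring on the right; nothing in the drawing has to be broken outright.

What remains open is what a drawing cannot say: where the transition state lies, how high it stands, and what the new bonds look like there. The terms for every number from here on: the level is B3LYP-D3(BJ)/def2-SVP in the gas phase, the energies are given in electronic energy and a barrier is counted from the complex of the two partners, unless something else is named. For the bonds, by bond order is meant the Wiberg bond order in the IAO basis. Along the path the bonds change in one stage.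

How far apart do C2 and N5 stand, and S7 and C6, at the start of the stretch? At 2% of the stretch of the path in which the bonds change, the electronic energy at B3LYP-D3(BJ)/def2-SVP in the gas phase is 8.9 kcal/mol above the complex of the two partners, with C2-N5 at 2.61 Å (bond order 0.04), S7-C6 at 2.83 Å (0.09).

Where, then, does the transition state lie? The transition state comes at 36% of the stretch of the path in which the bonds change.

Does a place on the path say how far the bonds have come? Judged by how far the bond changes have come at the transition state, 22% on average (under 40% early, over 60% late), the transition state is early; the per cent of the stretch says where it lies on the way, which is another measure.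

How high is the barrier, and what does a second calculation make of it? The climb comes out in the calculation as a barrier of 13.4 kcal/mol in electronic energy above the complex of the two partners at B3LYP-D3(BJ)/def2-SVP in the gas phase, with a barrier of 14.3 kcal/mol in electronic energy above the complex of the two partners at ωB97M-V/def2-TZVP//B3LYP-D3(BJ)/def2-SVP in the gas phase beside it.

And what do C2-N5 and S7-C6 show at the transition state? At 36% of the stretch of the path in which the bonds change, the electronic energy at B3LYP-D3(BJ)/def2-SVP in the gas phase is 13.4 kcal/mol above the complex of the two partners, with C2-N5 at 2.18 Å (bond order 0.24), S7-C6 at 2.51 Å (0.28).

The path goes on beyond the point at 36% of that stretch: the energy there is still 54.8 kcal/mol above the minimum at the product end of the path. The calculation gives a -41.4 kcal/mol reaction energy in electronic energy between the minima at the two ends of the path at B3LYP-D3(BJ)/def2-SVP in the gas phase.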